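Start with the drawing, and look at what sits on the reacting atoms. In `O=c1o[cH:6][cH:1][cH:9][cH:4]1` C6 is bonded to the ring oxygen, C4 is bonded to the carbonyl carbon, and C1 and C9 link the two. In `N#CC[CH:3]=[CH2:2]` C2 is a methylene end, while C3 carries a methylene group that bears the cyano group. Now put the two side by side: `O=c1o[cH:6][cH:1][cH:9][cH:4]1.N#CC[CH:3]=[CH2:2]>>N#CC[C@@H:3]1[C@@H:6]2OC(=O)[C@@H:4]([CH:9]=[CH:1]2)[CH2:2]1`. Two bonds form, C4-C2 and C6-C3. C2-C3, C6-C1 and C4-C9 drop to single bonds and C9-C1 rises to a double bond. The ring oxygen and the carbonyl carbon end up as a bridge between C6 and C4. The step drawn here, read from left to right, is a Diels-Alder reaction of a 2-pyrone with an alkene.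

What should you expect from the structures alone? The forecaster reasoned that the methylene would insulate the alkene from the cyano group. It judged the ring to be electron-poor and the alkene to be the nucleophilic partner. It concluded that the mismatch would be mild and that the barrier should stand above that of an activated pairing. It thought that the ring would lose stabilization at the transition state and that this would add to the barrier. Which bond should come first? The forecaster argued that C2 would be the more exposed and more nucleophilic end of the alkene. It expected C4-C2 to develop before C6-C3. C6 should lag on its way to the substituted carbon C3. Both bonds should still form through a single saddle, in one stage. The forecaster reasoned that an unactivated alkene would place the transition state centrally on the path.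

Before you walk the path, take two conventions. Unless something else is named, an energy here is an electronic energy at B3LYP-D3(BJ)/def2-SVP in the gas phase and a barrier is counted from the complex of the two partners. Charges are IAO charges and bond orders are Wiberg bond orders in the IAO basis.

Now fix your eye on C4 and C2, and on C6 and C3. At 23% of the stretch of the path in which the bonds change, the electronic energy at B3LYP-D3(BJ)/def2-SVP in the gas phase is 20.1 kcal/mol above the complex of the two partners, with C4-C2 at 2.46 Å (bond order 0.13), C6-C3 at 2.47 Å (0.13).

Where does the transition state lie? 48% of the stretch of the path in which the bonds change lies before the transition state. The blind forecast that the transition state would be central does not hold: judged by how far the bond changes have come, the transition state is early.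

How high is that saddle? The calculation puts the climb at a barrier of 28.4 kcal/mol at ωB97M-V/def2-TZVP//B3LYP-D3(BJ)/def2-SVP in the gas phase, in electronic energy, above the complex of the two partners. On the path itself you find a barrier of 26.7 kcal/mol at B3LYP-D3(BJ)/def2-SVP in the gas phase, in electronic energy, above the complex of the two partners. The blind forecast of 26.0 kcal/mol for the barrier in electronic energy above the complex of the two partners at B3LYP-D3(BJ)/def2-SVP in the gas phase lies 0.7 kcal/mol under the calculated value and counts as a hit.

Do C4-C2 and C6-C3 change one after the other? The blind forecast that C4-C2 would change before C6-C3 along the path does not hold: along the path C6-C3 and C4-C2 change together. C4-C2 has made half of its change by 55% of the stretch of the path in which the bonds change, and C6-C3 has made half of its change by 55% of that stretch.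

And the shape of the path? The blind forecast that the path would run in one stage holds: along the path the bonds change in one stage.

Go on to the bottom of the stretch and read the same two pairs of atoms, C4 with C2 and C6 with C3. At 98% of the stretch of the path in which the bonds change, the electronic energy at B3LYP-D3(BJ)/def2-SVP in the gas phase is 8.5 kcal/mol below the complex of the two partners, with C4-C2 at 1.71 Å (bond order 0.90), C6-C3 at 1.66 Å (0.92).

At 98% of that stretch the path is not yet at its end: the energy there lies 8.4 kcal/mol above the minimum at the product end of the path. The step comes with a -16.9 kcal/mol reaction energy at B3LYP-D3(BJ)/def2-SVP in the gas phase, in electronic energy, between the minima at the two ends of the path. On the same geometries the more reliable ωB97M-V/def2-TZVP gives this step a reaction energy of -23.9 kcal/mol.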